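`C[C@@H](/N=C(\S)Nc1cc(C#N)c(N(C[CH:5]=[CH2:7])C(=O)c2ccccc2F)[c:6]c1)c1ccc(F)cc1`

The two bonds in question are C5-C6 and C7-C5, labelled in the reaction as drawn: `C[C@@H](/N=C(\S)Nc1cc(C#N)c(N(C[CH:5]=[CH2:7])C(=O)c2ccccc2F)[c:6]c1)c1ccc(F)cc1>>C[C@@H](/N=C(\S)Nc1cc(C#N)c2[c:6](c1)[C@@H:5]([CH2:7])CN2C(=O)c1ccccc1F)c1ccc(F)cc1`

On the left, C6 is an aryl carbon carrying the unpaired electron, and C5 is the inner carbon of the allyl group, joined to C7 by a double bond. C5-C6 forms, and nothing breaks outright. C7-C5 turns into a single bond, and on the right the unpaired electron stands on C7, a methylene end.

In kind, the step is a closure of a five-membered ring by an aryl radical on an allyl group.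

What stands next to the reacting atoms? C6 is bonded to the ring carbon that bears the amide nitrogen. That nitrogen holds the allyl group through its methylene carbon, and it also carries a fluorobenzoyl group. The cyano group stands on the ring carbon at the other side of the nitrogen-bearing carbon.

How far apart are C5 and C6 in the transition structure, and how long is C7-C5 there? The optimised structure has C5-C6 of length 2.29 Å at the saddle point and C7-C5 at 1.35 Å at the saddle.

Set beside these are C7-C5 at 1.32 Å at the reactant end of the path and C7-C5 at 1.48 Å at the path's end. The product has a C5-C6 distance of 1.52 Å at the product end of the path.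

How high is the barrier, and where does the step finish? For the energies, barriers count from the path's first minimum, in gas-phase free energy (Grimme's treatment of low modes, at 298 K and 1 atm). A neural network potential named OrbMol v2 supplied energies and geometries. The calculation arrives at a barrier that comes to 4.0 kcal/mol. The step closes with a reaction energy of -32.9 kcal/mol from the first minimum to the last. One initial conformer stands behind the barrier. The potential aims to copy ωB97M-V/def2-TZVPD.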